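Start with what is drawn. In `C[N-:3][N+:5]#[C:6]C(F)(F)F` the carbon C6 carries a trifluoromethyl group and is triply bonded to N5, which bears the positive formal charge; N3, with the negative formal charge, carries a methyl group. In `CC(=O)[C:1](C)=[CH2:8]` the alkene carbon C1 holds both a methyl group and an acetyl group, while C8 is a plain methylene end. The product `CC(=O)[C@@:1]1(C)[C:6](C(F)(F)F)=[N:5][N:3](C)[CH2:8]1` is a five-membered ring in which C1 has become a quaternary carbon next to C6.

Two new bonds are needed: C6-C1 forms and N3-C8 forms. Along the way C6-N5 drops to a double bond and C1-C8 drops to a single bond. At the saddle point the reacting atoms form a ring of five atoms, and the enone is s-cis.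

The geometries, those of the saddle point and of the minima on both sides, were optimised at B3LYP-D3(BJ)/def2-SVP in the gas phase; every other level is a single point on them. As a bench chemist I read a barrier as one number, yet it always belongs to some level. How far does this barrier differ among the levels at hand? What does the reaction energy do?

A word on bookkeeping comes before any energy: the level is B3LYP-D3(BJ)/def2-SVP in the gas phase and the energies are given in electronic energy, unless something else is named; a barrier is counted from the separated molecules.

The shifts come next, starting with the other small basis set. Set against B3LYP-D3(BJ)/def2-SVP, B3LYP-D3(BJ)/6-31G(d)//B3LYP-D3(BJ)/def2-SVP moves the barrier, counted from the separated molecules, by 0.8 kcal/mol, which counts as about the same, both in electronic energy in the gas phase. Keeping the same name of functional with the triple-zeta basis, set against B3LYP-D3(BJ)/def2-SVP, B3LYP-D3(BJ)/def2-TZVP//B3LYP-D3(BJ)/def2-SVP raises the barrier, counted from the separated molecules, by 5.0 kcal/mol, both in electronic energy in the gas phase. Set against B3LYP-D3(BJ)/def2-SVP, M06-2X/def2-TZVP//B3LYP-D3(BJ)/def2-SVP raises the barrier, counted from the separated molecules, by 8.0 kcal/mol, both in electronic energy in the gas phase. Set against B3LYP-D3(BJ)/def2-SVP, ωB97X-D/def2-TZVP//B3LYP-D3(BJ)/def2-SVP raises the barrier, counted from the separated molecules, by 7.6 kcal/mol, both in electronic energy in the gas phase.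

Now the barriers themselves, in the same order: on the geometries optimised at B3LYP-D3(BJ)/def2-SVP, the saddle point's and those of the minima on both sides, the barrier in electronic energy above the separated molecules in the gas phase comes to 1.2 kcal/mol at B3LYP-D3(BJ)/def2-SVP, 0.4 kcal/mol at B3LYP-D3(BJ)/6-31G(d), 6.2 kcal/mol at B3LYP-D3(BJ)/def2-TZVP, 9.2 kcal/mol at M06-2X/def2-TZVP and 8.8 kcal/mol at ωB97X-D/def2-TZVP.

The reaction energies close the account. The geometry's own level yields a -67.3 kcal/mol reaction energy in electronic energy between the separate, relaxed molecules of the two sides at B3LYP-D3(BJ)/def2-SVP in the gas phase. The second small basis set brings a -66.9 kcal/mol reaction energy in electronic energy between the separate, relaxed molecules of the two sides at B3LYP-D3(BJ)/6-31G(d)//B3LYP-D3(BJ)/def2-SVP in the gas phase. Then comes a -57.2 kcal/mol reaction energy in electronic energy between the separate, relaxed molecules of the two sides at B3LYP-D3(BJ)/def2-TZVP//B3LYP-D3(BJ)/def2-SVP in the gas phase. The fourth entry is a -66.5 kcal/mol reaction energy in electronic energy between the separate, relaxed molecules of the two sides at M06-2X/def2-TZVP//B3LYP-D3(BJ)/def2-SVP in the gas phase. The fifth entry is a -66.9 kcal/mol reaction energy in electronic energy between the separate, relaxed molecules of the two sides at ωB97X-D/def2-TZVP//B3LYP-D3(BJ)/def2-SVP in the gas phase.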